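Look at the reactant `C#[C:1][C:4](C)(OC)[CH:3]=[C:8]=[O:5]` and see what hangs on the reacting atoms. C4 is a quaternary carbon: it bears a methyl group, a methoxy group, the alkynyl carbon C1 and the carbon C3. C3 carries one hydrogen and is doubly bonded to C8, and C8 is doubly bonded to the oxygen O5, so you have a ketene next to C4. Now look at the product `C#[C:1][C:8](=[O:5])/[CH:3]=[C:4](\C)OC`. What has moved? The alkynyl group. C4-C1 breaks and C8-C1 forms, C4-C3 rises to a double bond, and C8-C3 drops to a single bond. At the transition state the atoms C1, C4, C3 and C8 form a ring of four.

What would you say from the drawings alone? A forecaster who saw only the structures expected a single passage over one transition state, with no stop on the way. The forecaster reasoned that the methoxy group on C4 would support positive charge there as the bond to C1 loosens. It reasoned further that O5 could take up negative charge on the ketene side, and that the alkynyl carbon could travel with electron density. The forecaster thought that the break at C4 would be easy while the alkyne would still need to swing over to C8, so it expected C4-C1 to change before C8-C1. It expected the pull toward a conjugated product and the help at both ends to keep the transition state midway. By the same reasoning the barrier should come out below that of an unassisted shift of this kind.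

Now walk the path with me. Two conventions come with us: bond orders are Wiberg bond orders in the IAO basis, and what follows is electronic energy at B3LYP-D3(BJ)/def2-SVP in the gas phase wherever nothing else is named, with each barrier counted from the minimum at the reactant end of the path.

Keep your eye on the two bonds that C1 shares with C4 and with C8. On the way up, 24% into the stretch of the path in which the bonds change, the electronic energy at B3LYP-D3(BJ)/def2-SVP in the gas phase stands at 30.7 kcal/mol above the minimum at the reactant end of the path; C8-C1 is 1.99 Å long (bond order 0.24), C4-C1 is 1.62 Å long (0.85).

Where does the top of the path lie? The transition state lies at 56% of the stretch of the path in which the bonds change. On its position, the blind forecast that the transition state would be central holds: judged by how far the bond changes have come, the transition state is central.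

How high is that top? The path's own answer is a 45.3 kcal/mol barrier in electronic energy above the minimum at the reactant end of the path at B3LYP-D3(BJ)/def2-SVP in the gas phase. Single-point energies on the same geometries give a 51.1 kcal/mol barrier in electronic energy above the minimum at the reactant end of the path at ωB97M-V/def2-TZVP//B3LYP-D3(BJ)/def2-SVP in the gas phase. The blind forecast of 27.0 kcal/mol for the barrier in electronic energy above the minimum at the reactant end of the path at B3LYP-D3(BJ)/def2-SVP in the gas phase lies 18.3 kcal/mol under the calculated value.

Next, go over the top and ask where C1 stands near the product end of the stretch. There, 96% into the stretch of the path in which the bonds change, the electronic energy at B3LYP-D3(BJ)/def2-SVP in the gas phase stands at 27.8 kcal/mol above the minimum at the reactant end of the path; C8-C1 is 1.50 Å long (bond order 0.97), C4-C1 is 2.30 Å long (0.07).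

Do you meet any resting place between the two ends? As to the form of the path, the blind forecast that the path would run in one stage holds: the path runs in one stage.

One question is left, and it concerns the two bonds at C1. For the new bond, C8-C1 reaches half of its change at 44% of the stretch of the path in which the bonds change. For the old one, C4-C1 reaches half of its change at 54% of that stretch. Now the sequence: the blind forecast that C4-C1 would change before C8-C1 along the path has the numbers leaning against it: they put C8-C1 ahead, though not by enough on every measure for a firm call.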